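`Cc1cc[c:4]([CH3:6])[c:1](-[n:7]2[c:5]([CH3:3])c(CNC3CCCCC3)c[c:10]2-[c:8]2ccc(Cl)cc2)[cH:9]1`

Begin with the neighbours of the N7-C1 bond in this molecule: `Cc1cc[c:4]([CH3:6])[c:1](-[n:7]2[c:5]([CH3:3])c(CNC3CCCCC3)c[c:10]2-[c:8]2ccc(Cl)cc2)[cH:9]1`. Of the four atoms beside the axis, C4 bears a methyl group, C9 bears a hydrogen, C10 bears an aryl ring and C5 bears a methyl group. C1 belongs to a benzene ring, which carries a second methyl group on the carbon beyond C9. N7 belongs to a pyrrole ring. The aryl ring on C10 is joined through C8 and has chlorine at its far end. The pyrrole carbon beside C5 carries a methylene bridge to an amine nitrogen, and that nitrogen holds a cyclohexyl ring.

What moves here? The step is a rotation about the bond linking two aromatic rings, through the flat form. Everything below comes from one computed path. Structures and energies were obtained with a neural network potential named OrbMol v2. Now put your questions to the drawing. Which atoms must meet on the way? How far do the rings turn? How tight does each edge get? Does the angle at C1 open? Does the axis stretch? What does the passage cost?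

Take the first question. Going through the plane brings C10 past C9 and C5 past C4. A second flat form, C10 beside C4, was left out. Now watch the three points in turn. The twist of one ring against the other moves from about 70° through 10° at the saddle to about 75°. The torsion angle C10-N7-C1-C4 measures -176° at the transition state. What of the edges? On the edge where C10 faces C9, the closest contact at the saddle point is C8···H9 at 2.12 Å. Where C5 passes C4, the nearest approach is H3···H6 at 1.98 Å. And the angle at C1? The angle N7-C1-C4 reads 128° in the transition state, against 120° in the first minimum and 120° in the second minimum. And the axis? N7-C1 is 1.45 Å at the saddle point, against 1.43 Å in the first minimum and 1.43 Å in the second minimum. The potential was fitted to ωB97M-V in def2-TZVPD. Turn now to the energies. Gas-phase electronic energy is meant, measured from the starting minimum. The rotation takes a climb of 32.8 kcal/mol to the saddle point. The path began from a single initial conformer. And how do the two ends compare? The end minus the start comes to 0.5 kcal/mol, and the two count as level.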